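Consider the step as drawn, `O=c1o[cH:9][c:3](C(F)(F)F)[cH:5][cH:8]1.CO[C:1]#[C:7]C>>CO[C:1]1=[C:7](C)[C@@H:9]2OC(=O)[C@H:8]1[CH:5]=[C:3]2C(F)(F)F`. In the ring, C9 carries the ring oxygen, C3 next to it bears the trifluoromethyl group, and C8 stands next to the carbonyl carbon of the lactone. Of the two alkyne carbons, C1 bears the methoxy group and C7 the methyl group. The bonds C8-C1 and C9-C7 form. C5-C3 rises to a double bond, while C8-C5 and C3-C9 each drop to a single bond. The ring oxygen and the carbonyl group stay in the product as a bridge between C9 and C8, and C1-C7 stands there as a double bond.

As drawn, from left to right, this step is a Diels-Alder reaction of a 2-pyrone with an alkyne.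

From the structures one would expect an electron-poor diene, with the ring ester and the trifluoromethyl group drawing density out of it. The forecaster reasoned that the methoxy group on C1 made the alkyne a strongly electron-rich partner. That match should activate the step from both sides. The forecaster expected two costs against this: the pyrone giving up some stabilization of its conjugated ring, and the alkyne distorting more than an alkene would. For the overall energy, the forecaster expected two new single bonds in place of two pi bonds to release energy. It expected the lost delocalization of the pyrone and the new bridged framework to take part of that back.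

How high, then, is the saddle point? For the numbers that follow, barriers are counted from the separated molecules; unless something else is named they are given in electronic energy, in the gas phase, at ωB97M-V/def2-TZVP//B3LYP-D3(BJ)/def2-SVP. The calculation arrives at a 22.0 kcal/mol barrier in electronic energy above the separated molecules at ωB97M-V/def2-TZVP//B3LYP-D3(BJ)/def2-SVP in the gas phase. The blind forecast of 23.0 kcal/mol for the barrier in electronic energy above the separated molecules at ωB97M-V/def2-TZVP//B3LYP-D3(BJ)/def2-SVP in the gas phase lies 1.0 kcal/mol over the calculated value and counts as a hit.

This figure is one of several for the same saddle point. Zero-point energy comes in next, with a 22.9 kcal/mol barrier in electronic energy with zero-point energy above the separated molecules at ωB97M-V/def2-TZVP//B3LYP-D3(BJ)/def2-SVP in the gas phase. The enthalpy of activation is the enthalpy of the saddle point minus that of the separated molecules, which places thermal energy on top of the electronic and zero-point terms. For this quantity the step has a 22.3 kcal/mol barrier in enthalpy above the separated molecules at ωB97M-V/def2-TZVP//B3LYP-D3(BJ)/def2-SVP in the gas phase. The move to free energy brings a 36.2 kcal/mol barrier in free energy (harmonic, 1 atm) above the separated molecules at ωB97M-V/def2-TZVP//B3LYP-D3(BJ)/def2-SVP in the gas phase. A separate treatment of the low modes gives a 36.6 kcal/mol barrier in free energy (low modes after Grimme, 1 atm) above the separated molecules at ωB97M-V/def2-TZVP//B3LYP-D3(BJ)/def2-SVP in the gas phase. The standard state is the remaining choice, and here the step shows a 34.3 kcal/mol barrier in free energy (harmonic, 1 M) above the separated molecules at ωB97M-V/def2-TZVP//B3LYP-D3(BJ)/def2-SVP in the gas phase. Both choices applied at once give a 34.7 kcal/mol barrier in free energy (low modes after Grimme, 1 M) above the separated molecules at ωB97M-V/def2-TZVP//B3LYP-D3(BJ)/def2-SVP in the gas phase.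

The geometries can stay while the level of theory is varied. The barrier in electronic energy above the separated molecules in the gas phase, always with the saddle point and the minima on both sides as optimised at B3LYP-D3(BJ)/def2-SVP, comes to 15.2 kcal/mol at B3LYP-D3(BJ)/def2-SVP, 18.9 kcal/mol at M06-2X/6-31G(d), 23.1 kcal/mol at M06-2X/def2-TZVP, 23.0 kcal/mol at ωB97X-D/def2-TZVP and 22.0 kcal/mol at ωB97M-V/def2-TZVP. Three comparisons start from the level of the geometries themselves. In electronic energy in the gas phase, the change from B3LYP-D3(BJ)/def2-SVP to M06-2X/6-31G(d)//B3LYP-D3(BJ)/def2-SVP raises the barrier, counted from the separated molecules, by 3.7 kcal/mol. In electronic energy in the gas phase, the change from B3LYP-D3(BJ)/def2-SVP to M06-2X/def2-TZVP//B3LYP-D3(BJ)/def2-SVP raises the barrier, counted from the separated molecules, by 7.9 kcal/mol. In electronic energy in the gas phase, the change from B3LYP-D3(BJ)/def2-SVP to ωB97X-D/def2-TZVP//B3LYP-D3(BJ)/def2-SVP raises the barrier, counted from the separated molecules, by 7.8 kcal/mol.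

Where does the step lead? The path has a reaction energy in electronic energy between the minima at the two ends of the path at ωB97M-V/def2-TZVP//B3LYP-D3(BJ)/def2-SVP in the gas phase that comes to -40.1 kcal/mol. The same path shows a reaction energy in electronic energy between the minima at the two ends of the path at B3LYP-D3(BJ)/def2-SVP in the gas phase that comes to -34.7 kcal/mol. The two sides have a reaction energy in electronic energy between the separate, relaxed molecules of the two sides at ωB97M-V/def2-TZVP//B3LYP-D3(BJ)/def2-SVP in the gas phase that comes to -47.0 kcal/mol. Turning to the overall energy of the step, the blind forecast of -30.0 kcal/mol for the reaction energy in electronic energy between the separate, relaxed molecules of the two sides at ωB97M-V/def2-TZVP//B3LYP-D3(BJ)/def2-SVP in the gas phase lies 17.0 kcal/mol over the calculated value.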